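The question: in the step `C[C:5](O)=[O:9].N=[C:2]=[NH:4]>>[H]/N=[C:2]1\[O:9][C:5](C)(O)[NH:4]1`, how far apart do the barriers of two kinds of calculation on the same geometries lie, where does this step stand among its class, and what is to be allowed for on a next step?

Acetic acid, `C[C:5](=[O:9])O`, has a methyl group and a hydroxyl group on its carbonyl carbon C5, and C5 is double-bonded to the carbonyl oxygen O9. Carbodiimide, `N=[C:2]=[NH:4]`, is a chain of three heavy atoms: the central carbon C2 is double-bonded to N4 on one side and to a second nitrogen on the other, and each nitrogen bears one hydrogen. Both molecules are neutral as drawn. A carbon-nitrogen bond forms, a carbon-oxygen bond forms, a carbon-nitrogen double bond becomes a single bond and a carbon-oxygen double bond becomes a single bond: this pattern the step shares with the other members of its class, steps that start from two molecules, all from a public data set, all recomputed alike. The class takes in which changing bonds share an atom and leaves out all else in a structure; in size the members go up to 9 non-hydrogen atoms.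

N4 joins C5 in the new bond C5-N4, and O9 joins C2 in the new bond O9-C2. C5-O9 drops to a single bond, and N4-C2 drops to a single bond. At the saddle point the reacting atoms form a ring of four atoms. The product holds a four-membered ring of C2, O9, C5 and N4. C5 now bears four single bonds, to the methyl group, the hydroxyl group, O9 and N4. C2 bears O9, N4 and an exocyclic double bond to the second nitrogen.

Electronic energies in the gas phase, barriers from the separated molecules; both levels on geometries from B3LYP-D3(BJ)/def2-SVP. From B3LYP/def2-SVP to B3LYP-D3(BJ)/def2-SVP this step's barrier goes from 44.2 kcal/mol to 40.3 kcal/mol: by -3.9 kcal/mol. That move has a median of -4.7 kcal/mol in its class (88 steps computed alike) and runs from -5.9 kcal/mol to -3.9 kcal/mol in eight of ten: this step lies at the upper edge of that span. What carries over to a next step computed alike is the barrier at B3LYP/def2-SVP plus the class's median, with an allowance of 1.2 kcal/mol, as an estimate of the barrier at B3LYP-D3(BJ)/def2-SVP: of the steps counted, eight of ten or more bear that out. With nothing added this step's barriers at B3LYP/def2-SVP and at B3LYP-D3(BJ)/def2-SVP lie 3.9 kcal/mol apart; with the median added the sum reads 39.5 kcal/mol and misses by 0.8 kcal/mol: within the allowance. The 88 steps counted include this step.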